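Look first at what sits on the reacting atoms. In `[CH:8]#[N+:7][NH-:2]` the carbon end, C8, carries one hydrogen and is tied to N7 by a triple bond. The other end, N2, also carries one hydrogen, with the formal minus charge on it and the formal plus charge on N7. The alkene `C[C:9](C1CCCC1)=[CH2:6]` has two very different ends. C6 is a bare methylene, while C9 has no hydrogen at all and bears a methyl group and a cyclopentyl group.

Two ways of joining these partners exist, and each closes a five-membered ring. The path called substituted carbon at carbon is drawn as `[CH:8]#[N+:7][NH-:2].C[C:9](C1CCCC1)=[CH2:6]>>C[C@:9]1(C2CCCC2)[CH:8]=[N:7][NH:2][CH2:6]1`. Here C8-C9 forms and N2-C6 forms. The path called substituted carbon at nitrogen is drawn as `[CH:8]#[N+:7][NH-:2].C[C:9](C1CCCC1)=[CH2:6]>>C[C@:9]1(C2CCCC2)[NH:2][N:7]=[CH:8][CH2:6]1`. Here C8-C6 forms and N2-C9 forms. On both, C9-C6 drops to a single bond and C8-N7 drops to a double bond. The whole question is which end of the three-atom partner takes the carbon with the two groups on it.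

What should the structures alone say? The forecaster reasoned that C8 would be the softer, more nucleophilic end. The forecaster argued that the two alkyl groups on C9 would push electron density toward C6. The forecaster thought that C6 would then pair with C8, and that N2 would take C9. The forecaster expected that the cyclopentyl group would get in the way of the hydrogen on C8. The forecaster judged that bonding C9 to N2 would cost less. The forecaster expected that the substituted carbon at nitrogen path would have the lower barrier, and it guessed a size for the gap.

The level is ωB97M-V/def2-TZVP//B3LYP-D3(BJ)/def2-SVP in the gas phase, the energies are given in electronic energy and a barrier is counted from the separated molecules, unless something else is named. Now the order of the two paths. The blind forecast that the substituted carbon at nitrogen path would have the lower barrier holds: the barrier in electronic energy above the separated molecules at ωB97M-V/def2-TZVP//B3LYP-D3(BJ)/def2-SVP in the gas phase on the substituted carbon at carbon path, 10.9 kcal/mol, is higher than that on the substituted carbon at nitrogen path, 8.5 kcal/mol. Measured path against path, the barrier in electronic energy above the separated molecules at ωB97M-V/def2-TZVP//B3LYP-D3(BJ)/def2-SVP in the gas phase of the substituted carbon at carbon path lies 2.4 kcal/mol above that of the substituted carbon at nitrogen path. The substituted carbon at nitrogen path is favoured over the substituted carbon at carbon path, of the paths computed. As for the size of the gap, the blind forecast of 3.0 kcal/mol for the gap by which the substituted carbon at nitrogen path would lie below the other, both barriers taken in electronic energy above the separated molecules at ωB97M-V/def2-TZVP//B3LYP-D3(BJ)/def2-SVP in the gas phase, came out 0.6 kcal/mol too large, which counts as a hit.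

Next come the transition states, where the reacting atoms form a ring of five atoms on both paths. By bond order is meant the Wiberg bond order in the IAO basis, at B3LYP-D3(BJ)/def2-SVP. C8-C9 has made 27% of its change in bond order at the transition state of the substituted carbon at carbon path, and N2-C6 has made 24% of its change in bond order. Across the fork, C8-C6 has made 27% of its change in bond order at the transition state of the substituted carbon at nitrogen path, and N2-C9 has made 18% of its change in bond order. Where do the two saddle points sit along their paths? The transition state is early in both paths. For the pair of forming bonds, the mean share of their change in bond order that the two forming bonds have made at the transition state of the substituted carbon at nitrogen path, 22%, and that at the transition state of the substituted carbon at carbon path, 25%, are about the same. How evenly do the two new bonds grow on each path? The synchronicity at the transition state of the substituted carbon at nitrogen path, 0.80, is smaller than that at the transition state of the substituted carbon at carbon path, 0.93.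

The products differ in what stands on N2. In `C[C@:9]1(C2CCCC2)[CH:8]=[N:7][NH:2][CH2:6]1` it is the methylene C6, and in `C[C@@:9]1(C2CCCC2)[CH2:6][CH:8]=[N:7][NH:2]1` it is C9 with its methyl and cyclopentyl groups. The reaction energy in electronic energy between the separate, relaxed molecules of the two sides at ωB97M-V/def2-TZVP//B3LYP-D3(BJ)/def2-SVP in the gas phase on the substituted carbon at carbon path, -66.0 kcal/mol, is higher than that on the substituted carbon at nitrogen path, -69.4 kcal/mol. One last look at the two barriers. The barrier in electronic energy above the separated molecules at B3LYP-D3(BJ)/def2-SVP in the gas phase on the substituted carbon at carbon path, 7.5 kcal/mol, is higher than that on the substituted carbon at nitrogen path, 4.7 kcal/mol.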